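On the step as drawn, `C[C@H:8]1[C:1](=[O:9])[CH2:4][CH:5]=[C:2]1c1cccc([N+](=O)[O-])c1>>C/[CH:8]=[C:2](/c1cccc([N+](=O)[O-])c1)[CH:5]=[CH2:4].[C-:1]#[O+:9]`, the carbonyl carbon C1 sits in a ring of five atoms: C8, C1, C4, C5 and C2. On one side of the carbonyl, C8 carries a methyl group and one hydrogen, and it is a stereocentre. On the other side, C4 is a plain methylene. C2 is next to C8 and carries a phenyl ring with a nitro group in the meta position. The ring's double bond joins C2 to C5.

Now compare the two sides of the arrow. Two bonds break, C8-C1 and C4-C1, and C1 leaves the ring with its oxygen O9. The ring is gone, and the methyl group and the aryl ring stay on the open chain. C8-C2 rises to a double bond, C5-C4 rises to a double bond, C1-O9 rises to a triple bond, and C2-C5 drops to a single bond. The step drawn here, read from left to right, is a cheletropic loss of carbon monoxide from a cyclic ketone to a diene.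

Anyone planning this step has three questions. How high is the saddle point? What is the reaction energy? How far do those two numbers differ from one level of theory to another?

The saddle point and the minima on both sides were optimised at B3LYP-D3(BJ)/def2-SVP, and the other levels here are single points on those structures. Unless something else is named, an energy here is an electronic energy at B3LYP-D3(BJ)/def2-SVP in the gas phase, and a barrier is counted from the reactant at its lowest located minimum. For taking C1 out of the ring, the calculation finds a barrier of 57.5 kcal/mol in electronic energy above the reactant at its lowest located minimum at B3LYP-D3(BJ)/def2-SVP in the gas phase. The whole step carries a 31.3 kcal/mol reaction energy in electronic energy between the separate, relaxed molecules of the two sides at B3LYP-D3(BJ)/def2-SVP in the gas phase.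

A barrier in a paper is always a barrier at some level, so the basis set comes next, on the same optimised structures. The single points return a barrier of 53.3 kcal/mol in electronic energy above the reactant at its lowest located minimum at B3LYP-D3(BJ)/def2-TZVP//B3LYP-D3(BJ)/def2-SVP in the gas phase. Set beside the starting level, going from B3LYP-D3(BJ)/def2-SVP to B3LYP-D3(BJ)/def2-TZVP//B3LYP-D3(BJ)/def2-SVP, in electronic energy in the gas phase, lowers the barrier, counted from the reactant at its lowest located minimum, by 4.2 kcal/mol. The step itself now carries a 24.5 kcal/mol reaction energy in electronic energy between the separate, relaxed molecules of the two sides at B3LYP-D3(BJ)/def2-TZVP//B3LYP-D3(BJ)/def2-SVP in the gas phase.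

Then comes a different method with the original basis set, again on the same structures. This time the single points return a barrier of 66.1 kcal/mol in electronic energy above the reactant at its lowest located minimum at ωB97X-D/def2-SVP//B3LYP-D3(BJ)/def2-SVP in the gas phase. Against the starting level, going from B3LYP-D3(BJ)/def2-SVP to ωB97X-D/def2-SVP//B3LYP-D3(BJ)/def2-SVP, in electronic energy in the gas phase, raises the barrier, counted from the reactant at its lowest located minimum, by 8.6 kcal/mol. For the step as a whole, the calculation arrives at a 35.4 kcal/mol reaction energy in electronic energy between the separate, relaxed molecules of the two sides at ωB97X-D/def2-SVP//B3LYP-D3(BJ)/def2-SVP in the gas phase.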